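`CC(C)C/[CH:5]=[CH:4]/[CH2:7][SiH:1](C)C>>CC(C)C[C@H:5]([CH:4]=[CH2:7])[SiH:1](C)C`

`CC(=O)O/[CH:5]=[CH:4]/[CH2:7][SiH:1](C)C>>CC(=O)O[C@H:5]([CH:4]=[CH2:7])[SiH:1](C)C`

The two reactions shown share their class: either one, taken from left to right as drawn, is a 1,3-silyl shift of an allylsilane.

Both reactions run on the same three-carbon frame, C5, C4 and C7, with the same silicon atom, Si1, which carries two methyl groups and a hydrogen. On the left-hand side of each reaction stands an open-chain allylsilane: Si1 is bonded to the methylene carbon C7, and C4 and C5 share a double bond. On the right-hand side stands an isomer of that molecule, with Si1 on C5 and a vinyl group, made up of C4 and C7, also on C5. Si1-C5 is the new bond on the right-hand side, and Si1-C7 is lost. C4-C5 drops to a single bond, and C7-C4 rises to a double bond. The one group that differs between the two reactions stands on C5. In the isobutyl member it is an isobutyl group, joined to C5 through its methylene carbon. In the acetoxy member it is an acetoxy group, joined to C5 through its single-bonded oxygen. C5 is one of the atoms whose bonds change, so the varied group sits directly on such an atom, on the left-hand side and on the right-hand side alike.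

One definition serves both members: right-hand side less left-hand side, taken between the reactant and the product, each at its lowest located minimum; the structures of reactants and products were optimised once, at B3LYP-D3(BJ)/def2-SVP, and their harmonic frequencies come from that level too; lower means more negative or less positive, and a lower member is named only where the two differ by more than 1.0 kcal/mol; neither the level nor the medium changes: each number is a reaction energy at B3LYP-D3(BJ)/def2-SVP in the gas phase; a molecule's zero-point-corrected energy takes in, beside the electronic energy, the energy that its harmonic vibrations keep at absolute zero.

The reaction energies in electronic energy are 3.2 kcal/mol (the isobutyl member) and 4.7 kcal/mol (the acetoxy member): a difference of 1.5 kcal/mol, and the isobutyl member lies lower.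

The isobutyl member's reaction energy in the zero-point-corrected energy amounts to 3.4 kcal/mol, the acetoxy member's to 4.7 kcal/mol; the isobutyl member's reaction energy is the lower of the two, by 1.3 kcal/mol.

On paper, the acetoxy member's reaction forwards and the isobutyl member's backwards add up to an exchange, whose energy is the acetoxy member's reaction energy less the isobutyl member's.

As the kind of energy changes, the isobutyl member's reaction energy shifts by +0.2 kcal/mol, the acetoxy member's by 0.0 kcal/mol; with its sign, the difference is +1.5 kcal/mol before and +1.3 kcal/mol after the change, 0.2 kcal/mol apart.

In this class, where 241 pairs of 183 reactions are counted, a pair's difference changes by a median of 0.2 kcal/mol, against 0.2 kcal/mol for a reaction energy alone, both as sizes; in eight pairs out of ten the change is 0.3 kcal/mol or less; ranking is possible in electronic energy for 133 pairs: in the zero-point-corrected energy the ranking comes out the same in 120, opposite in none, too close to call in 13; this pair was itself counted.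

If a further pair from the class is to be judged, no correction is applied: the difference in electronic energy is taken over in the zero-point-corrected energy, and eight times out of ten that misses by 0.3 kcal/mol or less; the ranking is kept in 120 of 133 ranked pairs; single reaction energies are shifted no more than differences in this class: 0.2 kcal/mol against 0.2 kcal/mol in the median; agreement between the two settings is counted; the accuracy of the harmonic treatment is a separate matter.

Carried over unchanged, this pair's difference would be off by 0.2 kcal/mol, within the 0.3 kcal/mol allowed; the ranking is the same both times: the isobutyl member lies lower in electronic energy and in the zero-point-corrected energy.

How often such an estimate holds was counted on some computed cases of the class; for further cases it may hold less often.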